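Bonds to account for in `CCC(=O)/[CH:2]=[CH:5]/[CH2:9][S@:4](C)=[O:7]>>CCC(=O)[C@@H:2]([CH:5]=[CH2:9])[O:7][S:4]C`: C2-O7 forms and C9-S4 breaks. As drawn, from left to right, this step is a [2,3]-sigmatropic rearrangement of an allylic sulfoxide or selenoxide (the Mislow-Evans type). Reading the drawing: C2 is an alkene carbon and carries the ketone carbonyl with its ethyl group, C9 is the methylene between C5 and sulfur, and S4 carries a methyl group and O7. The drawn product also needs three more changes: C2-C5 drops to a single bond, C5-C9 rises to a double bond, and S4-O7 drops to a single bond. At the transition state C2, C5, C9, S4 and O7 form a ring of five atoms. It is s-cis: the carbonyl group on C2 has its oxygen on the same side of its bond to C2 as the double bond C2-C5.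

Open questions for later me: how long are the two reacting bonds at the saddle point, and where does the charge on S4 and O7 go? The optimised saddle point has 2.07 Å for C2-O7 and 2.63 Å for C9-S4 at the transition state, with a single imaginary frequency of 199i cm-1. For scale, the ends of the path have C9-S4 measuring 1.89 Å at the reactant end of the path and C2-O7 measuring 1.43 Å at the product end of the path.

How far has each bond come? Note for the numbers here: the bond orders are of Wiberg's kind, in the IAO basis and the charges are IAO charges, at B3LYP-D3(BJ)/def2-SVP. In the calculation I find C2-O7 with a bond order of 0.36 at the transition state and C9-S4 with a bond order of 0.27. C2-O7 stands at 37% of its change in bond order, and C9-S4 stands at 67% of its change in bond order. At the transition state, C2-O7 is less advanced than C9-S4. Where on the path does that put us? The two forming and breaking bonds have made 52% of their change in bond order on average at the transition state, and this is a central transition state.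

Now the charges. S4 carries 1.04 e on S4 at the reactant end of the path and then 0.65 e on S4 at the transition state. O7 carries -0.86 e on O7 at the reactant end of the path and then -0.67 e on O7 at the transition state.

On to the energies. Unless something else is named, an energy here is a free energy (low modes after Grimme, 1 atm) at ωB97M-V/def2-TZVP on geometries from B3LYP-D3(BJ)/def2-SVP in the gas phase, and a barrier is counted from the minimum at the reactant end of the path. How high is the climb? The calculation gives a barrier of 26.4 kcal/mol in free energy (low modes after Grimme, 1 atm) above the minimum at the reactant end of the path at ωB97M-V/def2-TZVP//B3LYP-D3(BJ)/def2-SVP in the gas phase. And where does the step end? Computed, it closes with a reaction energy in free energy (low modes after Grimme, 1 atm) between the minima at the two ends of the path at ωB97M-V/def2-TZVP//B3LYP-D3(BJ)/def2-SVP in the gas phase that comes to 3.9 kcal/mol.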